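Start with the bonds that change, as the drawing gives them: `O=[C:8]=[NH:9].C=[C:5]=[CH:6][CH3:1]>>C=[C:5]([C:8](=O)[NH2:9])[CH:6]=[CH2:1]`. One molecule is an allene with a methyl group at one end; the other is a small cumulene with nitrogen, carbon and oxygen in a row. C5 is the middle carbon of the allene, C6 its neighbour, and C1 the methyl carbon on C6, which holds H1. Across the arrow C8-C5 forms and N9-H1 forms, while C1-H1 breaks. C5-C6 drops to a single bond, C6-C1 rises to a double bond, and C8-N9 drops to a single bond. The product is a diene with a primary amide group on C5. The reacting atoms form a ring of six at the transition state. To fix the names, partner A is `C=[C:5]=[CH:6][CH3:1]`, which bears C1, C5, C6 and H1, and partner B is `[NH:9]=[C:8]=O`, which bears C8 and N9.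

What do the numbers at the start of the path refer to? In the calculation, at the reactant end of the path the two partners lie side by side in one complex.

What charge sits on each of the six named atoms at the three places?

Reactant end of the path, transition state, product end: in that order, the named atoms' IAO charges, at B3LYP-D3(BJ)/def2-SVP, in e: C5 0.02, -0.07, -0.05; C6 -0.17, -0.01, -0.13; C1 -0.38, -0.42, -0.30; H1 0.14, 0.23, 0.27; N9 -0.47, -0.51, -0.48; C8 0.52, 0.44, 0.42.

C6 is the allene carbon between C5 and the methyl carbon C1. For this atom the computed charges show that C6 is more positive at the transition state than at either end of the path: by 0.16 e than at the reactant end, by 0.12 e than at the product end. What about the two molecules as wholes? Counted over all its atoms, partner A has given up 0.23 e of charge at the transition state.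

Now the bonds. How far has each one come when the system reaches the top?

In the order reactant end of the path, transition state, product end, the bonds that change have these Wiberg orders (IAO basis, at B3LYP-D3(BJ)/def2-SVP): C8-C5 0.00, 0.45, 0.96; N9-H1 0.00, 0.28, 0.90; C1-H1 0.95, 0.59, 0.01; C5-C6 1.92, 1.44, 1.09; C6-C1 1.03, 1.26, 1.89; C8-N9 1.99, 1.64, 1.21.

Two new bonds join the partners: one from the middle allene carbon to the carbon that sits between nitrogen and oxygen, the other from nitrogen to the hydrogen that starts on the methyl group. Which of the bonds formed or broken has come furthest? By the computed orders, of the bonds that form or break, C8-C5, which forms, has come furthest at the transition state, 46% of its change in bond order, and N9-H1, which forms, least, 31%. How evenly do the three go? As one figure, the synchronicity at the transition state is 0.90: it is counted only over the bonds that form or break (C8-C5, N9-H1 and C1-H1), not over those that only change their order, and 1 would mean that all of them have gone through the same share of their change in bond order.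

What does it cost to reach this six-membered arrangement? The calculation finds a barrier in electronic energy above the separated molecules at ωB97M-V/def2-TZVP//B3LYP-D3(BJ)/def2-SVP in the gas phase that comes to 41.1 kcal/mol.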